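Note to self on this one, worked from the drawing alone. Bonds to make and break in `[CH2:4]=[N+:7]=[N-:6].O=[N+]([O-])c1cccc([C:1]#[CH:9])c1>>O=[N+]([O-])c1cccc([C:1]2=[CH:9][N:6]=[N:7][CH2:4]2)c1`: C4-C1 and N6-C9 have to form, and no pair of atoms bonded on the left comes apart on the right. The two partners are diazomethane, `[CH2:4]=[N+:7]=[N-:6]`, and an aryl alkyne, `[CH:9]#[C:1]c1cccc([N+](=O)[O-])c1`. In the diazo partner, C4 is the carbon, N7 is the middle nitrogen with the formal plus charge, and N6 is the end nitrogen with the formal minus charge. In the alkyne, C1 is the carbon joined to the benzene ring, and C9 is the end carbon. The product is `O=[N+]([O-])c1cccc(C2=CN=NC2)c1`.

As drawn, from left to right, this step is a 1,3-dipolar cycloaddition of a diazo compound to an alkyne.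

Now the atoms one at a time, so I can redo this from the structures. C4 is joined to N7 by a double bond on the left and by a single bond on the right, so C4-N7 drops to a single bond, and C4 has C1 as a new neighbour. C1-C9 is drawn triple on the left and double on the right, and C9 has N6 as a new neighbour. N7-N6 is drawn double on both sides, while the formal charges on N7 and N6 appear on the left alone. The new ring in the product runs C1, C9, N6, N7, C4 and back to C1.

What sits on the reacting atoms: C4 is a methylene end, with two hydrogens and no other group, on both sides of the arrow. C9 carries one hydrogen, also on both sides. N6 and N7 carry no hydrogen and no substituent. C1 bears the benzene ring, and that ring has a nitro group meta to the ring carbon holding C1. The nitro group is drawn the same on both sides, with its own formal charges. At the saddle point the reacting atoms C4, N7, N6, C9 and C1 form a ring of five atoms.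

Counted from the complex of the two partners, the energies are electronic, at B3LYP-D3(BJ)/def2-SVP in the gas phase; how far a bond has come is measured by the share made of its change in Wiberg bond order from end to end of the path.

18.4 kcal/mol is the barrier, -50.3 kcal/mol the reaction energy.

The saddle point in numbers: C4-C1 2.27 Å (bond order 0.30) and N6-C9 2.29 Å (bond order 0.27).

On the mean the two forming bonds have come 27% of their way at the saddle point; the 277 steps of its class computed alike show a median of 26%, eight of ten between 23% and 29%: this step lies inside that span.

Up to a reaction energy of -44.4 kcal/mol, their median, these steps make up the more downhill half, with saddle points at a median of 25%; the other half at 28%: in this class the bonds have come less far at the saddle points of the more downhill steps; this step is of the more downhill half.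

Three classes, computed alike and ordered by their median reaction energies, each with that median and, behind it, the median of how far the bonds have come at its saddle points: this step's class, 277 steps: -44.4 kcal/mol, 26%; a [2,3]-sigmatropic rearrangement of an allylic sulfoxide or selenoxide (the Mislow-Evans type), 97 steps: -10.3 kcal/mol, 45%; a four-centre beta-elimination of a 2-substituted ethylsilane, 117 steps: -7.2 kcal/mol, 54%.

Eight of ten or more of the steps of this step's class keep within 3 points of its median; allow for as much on a next step of the class; less far the more downhill that next step is. At the more reliable ωB97M-V/def2-TZVP the median reaction energy for the [2,3]-sigmatropic rearrangement of an allylic sulfoxide or selenoxide would be about -1 kcal/mol in place of -10.3 kcal/mol. At ωB97M-V/def2-TZVP the median reaction energy for the four-centre beta-elimination of a 2-substituted ethylsilane would be about -10 kcal/mol in place of -7.2 kcal/mol. In solution an allylic sulfoxide is as a rule more stable than its sulfenate, so that rearrangement usually runs slightly uphill.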